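Start with what sits where on the two molecules as drawn: `C/[N+:8]([O-:2])=[CH:9]/c1ccc(Cl)cc1.CC(=O)[C:5]#[CH:6]>>CC(=O)[C:5]1=[CH:6][O:2][N:8](C)[C@@H:9]1c1ccc(Cl)cc1`. As drawn, from left to right, this step is a 1,3-dipolar cycloaddition of a nitrone to an alkyne. In the nitrone, N8 carries a methyl group and a formal positive charge. O2 is bonded to N8 and carries the formal negative charge. C9 is joined to N8 by a double bond and carries one hydrogen and a para-chlorophenyl ring, with the chlorine on the ring carbon opposite the point of attachment. In the alkyne, C5 and C6 are joined by a triple bond. C5 carries an acetyl group, which puts the ketone carbon directly next to a reacting atom. C6 is the terminal carbon and carries one hydrogen.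

Now the pairing of the ends. C9 bonds to C5, the carbon with the acetyl group, and O2 bonds to C6, the carbon with the hydrogen. Two bonds form, C9-C5 and O2-C6, and none is marked as breaking. C9-N8 drops to a single bond. N8-O2 is drawn as a single bond on both sides. At the saddle point the reacting atoms form a ring of five atoms: C5, C6, O2, N8 and C9.

The product has a new five-membered ring with oxygen and nitrogen side by side, and the formal charges are gone. C5-C6 is now the ring's double bond, with the acetyl group on C5, and C6 bears its hydrogen and O2. C9 is now a stereocentre, bearing hydrogen and the para-chlorophenyl ring.

The geometries come from B3LYP-D3(BJ)/def2-SVP; the barriers, electronic energies in the gas phase, count from the separated molecules. At M06-2X/def2-TZVP this step's barrier is 9.6 kcal/mol, at ωB97M-V/def2-TZVP 8.2 kcal/mol: a move by -1.4 kcal/mol. That move has a median of -1.2 kcal/mol in its class (194 steps computed alike) and runs from -1.9 kcal/mol to -0.8 kcal/mol in eight of ten: this step lies inside that span. A next step of this class computed alike: its barrier at M06-2X/def2-TZVP plus the class's median, give or take 0.7 kcal/mol, is what to expect at ωB97M-V/def2-TZVP: it held in eight of ten or more of these steps. On this step itself 9.6 kcal/mol with the median added gives 8.4 kcal/mol, 0.2 kcal/mol from the 8.2 kcal/mol at ωB97M-V/def2-TZVP: within that allowance; without the median added the miss is 1.4 kcal/mol; this step is one of the 194 steps counted.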